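The reaction `CC[C:8]#[C:6][CH2:7][B:2](OC)OC.C[CH:5]=[O:9]>>CC[C:8](=[C:6]=[CH2:7])[C@@H:5](C)[O:9][B:2](OC)OC` has an ethyl group on C8, one end of the carbon-carbon triple bond, and a methylene carbon, C7, on the other end, C6. C7 links the triple bond to B2, which carries two methoxy groups. In the aldehyde, the carbonyl carbon C5 bears a methyl group and a hydrogen, and O9 is its oxygen. The step drawn here, read from left to right, is a propargylboration of an aldehyde, in which the far end of the triple bond takes the carbonyl carbon over a ring of six. Two bonds form and one breaks: C8-C5 and B2-O9 are new, and C7-B2 is lost. As drawn, C6-C7 rises to a double bond, O9-C5 drops to a single bond, and the triple bond C8-C6 becomes a double bond, so C6 ends up with double bonds to both C7 and C8. At the saddle point the ring runs through C8, C6, C7, B2, O9 and C5. That saddle point and the minima on both sides were optimised at B3LYP-D3(BJ)/def2-SVP in the gas phase; the other two levels here are single points on those structures. How high is the barrier at the geometry's own level? What number does each single-point level give for this saddle point, and how far apart do those numbers lie?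

Unless something else is named, an energy here is an electronic energy at B3LYP-D3(BJ)/def2-SVP in the gas phase, and a barrier is counted from the separated molecules. On that footing the step has a barrier of 1.4 kcal/mol in electronic energy above the separated molecules at B3LYP-D3(BJ)/def2-SVP in the gas phase. How high does the saddle point stand over the complex of the two partners, the minimum on the reactant side? Here the calculation finds a barrier of 10.5 kcal/mol in electronic energy above the complex of the two partners at B3LYP-D3(BJ)/def2-SVP in the gas phase. Counted from the complex of the two partners the barrier in electronic energy at B3LYP-D3(BJ)/def2-SVP in the gas phase is 9.1 kcal/mol higher than counted from the separated molecules. One caution: in a basis of this size each partner borrows the other's basis functions once the two are close, which lowers the complex and the transition state by a few kcal/mol against the separated molecules (basis-set superposition).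

Now the single points on those optimised structures. Take first the level whose functional carries the same name as that of the geometry's level. The step there has a barrier of 10.8 kcal/mol in electronic energy above the separated molecules at B3LYP/6-31G(d)//B3LYP-D3(BJ)/def2-SVP in the gas phase. Then comes the level with the other functional, where the step has a barrier of 9.8 kcal/mol in electronic energy above the separated molecules at ωB97X-D/def2-TZVP//B3LYP-D3(BJ)/def2-SVP in the gas phase.

How far apart do the two sides of the step lie in energy? The step has a reaction energy in electronic energy between the separate, relaxed molecules of the two sides at B3LYP-D3(BJ)/def2-SVP in the gas phase that comes to -45.7 kcal/mol. Next stands a reaction energy in electronic energy between the separate, relaxed molecules of the two sides at B3LYP/6-31G(d)//B3LYP-D3(BJ)/def2-SVP in the gas phase that comes to -38.6 kcal/mol. Last comes a reaction energy in electronic energy between the separate, relaxed molecules of the two sides at ωB97X-D/def2-TZVP//B3LYP-D3(BJ)/def2-SVP in the gas phase that comes to -40.1 kcal/mol.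

How far does each single-point barrier lie from the barrier at the geometry's own level? In the same order as the barriers, set against B3LYP-D3(BJ)/def2-SVP, B3LYP/6-31G(d)//B3LYP-D3(BJ)/def2-SVP raises the barrier, counted from the separated molecules, by 9.4 kcal/mol, both in electronic energy in the gas phase. Next in that order, set against B3LYP-D3(BJ)/def2-SVP, ωB97X-D/def2-TZVP//B3LYP-D3(BJ)/def2-SVP raises the barrier, counted from the separated molecules, by 8.4 kcal/mol, both in electronic energy in the gas phase.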